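The forecaster's first thought on seeing the structures would be that a hydrogen has to hop between neighbours in a very small ring of reacting atoms. Let us put the reaction on the board: `O=C1C[CH2:5][C@@H:1]1[OH:6]>>O=C(C[CH3:5])[CH:1]=[O:6]`. The reactant `O=C1C[CH2:5][C@@H:1]1[OH:6]` is a four-membered carbon ring with a ketone and, on the ring carbon next to it, a hydroxyl group. The product `[CH3:5]CC(=O)[CH:1]=[O:6]` is an open chain with a ketone and an aldehyde side by side. Reading the drawings, C1-C5 breaks, O6-H6 breaks, and C5-H6 forms. The bond between O6 and C1 rises to a double bond. The ring methylene C5 becomes a methyl group, and C1 becomes the aldehyde carbon.

Now the reasoning from the structures alone. The forecaster reasoned that a four-centred hydrogen shift should be intrinsically costly, because the hydrogen would sit cramped between an oxygen and a carbon. It thought that overlap toward the new bond to carbon would be poor. Against this, the forecaster argued that opening the small ring should give energy back, and that the neighbouring ketone should help by making the product a conjugated dicarbonyl. The forecaster judged that the product should lie much below the reactant, so that the transition state should not come late. It pictured the hydrogen as roughly evenly shared between its two partners, and it pictured the ring bond as stretched but not cleaved. Weighing cost against relief, the forecaster expected a barrier that the helping features would pull down from that of an ordinary open-chain analogue.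

The energies at ωB97X-D3/def2-TZVP are electronic energies with zero-point energy in the gas phase, each side as the set optimised it: the energies and the saddle point come from the data set of Grambow, Pattanaik and Green, which checked that the motion of the imaginary mode fits the bonds that change and reports no path followed down from the saddle point. Ours, at B3LYP-D3(BJ)/def2-SVP on the set's geometries, are the bond orders (Wiberg, IAO basis), the IAO charges and any energy named at that level.

We begin with geometry, and with the hydroxyl bond. The optimised structures have O6-H6 at 0.96 Å in the reactant and O6-H6 at 1.34 Å at the transition state. On that distance, the forecast of 1.25 Å for O6-H6 came out 0.09 Å too short, which counts as a hit. Next we look at the ring bond, where we find C1-C5 at 1.56 Å in the reactant and C1-C5 at 1.90 Å at the transition state. The forecast of 2.10 Å for C1-C5 came out 0.20 Å too long. The new bond to carbon stands with C5-H6 at 1.43 Å, against C5-H6 at 1.09 Å in the product. The mode at the saddle point has a single imaginary frequency of 2072i cm-1.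

How far has each bond come in bond order? For the two that break: O6-H6 has made 72% of its change in bond order at the transition state, and C1-C5 has made 51% of its change in bond order. For the one that forms, C5-H6 has made 25% of its change in bond order. Over the set, the three forming and breaking bonds have made 49% of their change in bond order on average, and we also get a synchronicity of 0.75 at the transition state. As to where the saddle point sits, the blind forecast that the transition state would be central holds: the transition state is central.

A word on charge at the carbon that receives the hydrogen: we have -0.26 e on C5 in the reactant and -0.41 e on C5 at the transition state. On the oxygen we have -0.52 e on O6 in the reactant and -0.60 e on O6 at the transition state.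

Now the energies. Between the two sides the calculation gives a reaction energy of -4.6 kcal/mol. For the way back we write down a reverse barrier of 81.8 kcal/mol above the product. In the forward direction the saddle point means a barrier of 77.2 kcal/mol above the reactant. For this height, the blind forecast of 55.0 kcal/mol for the barrier came out 22.2 kcal/mol too low.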